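`C[C:8]1=[N:2][NH:9][CH:5]([C:6](C)(C)C)O1`

We have a five-membered ring on the board, with one oxygen and two nitrogens in it. The tert-butyl group hangs from C5 through its central carbon C6. C5 also bears a hydrogen and stands between N9 and the ring oxygen. On the other side of that oxygen sits C8, with a methyl group and a double bond to N2. The step we want to follow is `C[C:8]1=[N:2][NH:9][CH:5]([C:6](C)(C)C)O1>>C[C@@:8]1([C:6](C)(C)C)O[CH-:5][NH+:9]=[N:2]1`. So C6-C8 forms and C6-C5 breaks, and the tert-butyl group ends up on C8 beside the methyl group. C8-N2 drops to a single bond, and N2-N9 rises to a double bond. The right-hand side as drawn carries a negative charge on C5 and a positive charge on N9.

From these structures one would expect a strongly uphill step toward charged atoms. The forecaster reasoned that the tert-butyl group could not bridge two carbons the way a hydrogen or an aryl group can. It reasoned that C6 would have to travel a long arc above the ring from C5 to C8. The forecaster expected C6-C5 to break before C6-C8 forms. It concluded that the path would run in two stages through its one saddle. The forecaster expected a late transition state for so uphill a step. It pictured the barrier as the price of a homolysis-like cleavage of C6-C5.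

Now the calculation. Unless something else is named, an energy here is an electronic energy at B3LYP-D3(BJ)/def2-SVP in the gas phase, and a barrier is counted from the minimum at the reactant end of the path. The bond orders are of Wiberg's kind, in the IAO basis. Let us put our eye on C6 and its two ring partners: at 2% of the stretch of the path in which the bonds change the electronic energy at B3LYP-D3(BJ)/def2-SVP in the gas phase is 34.8 kcal/mol above the minimum at the reactant end of the path, with C6-C8 at 2.81 Å (bond order 0.00), C6-C5 at 1.82 Å (0.84).

Where along that stretch does the transition state come? The transition state comes at 55% of the stretch of the path in which the bonds change. For the position of the saddle, the blind forecast that the transition state would be late does not hold: judged by how far the bond changes have come at the transition state, 51% on average (under 40% early, over 60% late), the transition state is central; the per cent of the stretch says where it lies on the way, which is another measure. The calculation gives an 86.5 kcal/mol barrier in electronic energy above the minimum at the reactant end of the path at ωB97M-V/def2-TZVP//B3LYP-D3(BJ)/def2-SVP in the gas phase. Along the path itself stands a 78.9 kcal/mol barrier in electronic energy above the minimum at the reactant end of the path at B3LYP-D3(BJ)/def2-SVP in the gas phase. The blind forecast of 65.0 kcal/mol for the barrier in electronic energy above the minimum at the reactant end of the path at B3LYP-D3(BJ)/def2-SVP in the gas phase lies 13.9 kcal/mol under the calculated value. Concerning the sequence of C6-C5 and C6-C8, the blind forecast that C6-C5 would change before C6-C8 along the path has the numbers leaning for it: they put C6-C5 ahead, though not by enough on every measure for a firm call. The forecast that the path would run in two stages does not hold: the path runs in one stage.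

Now we look at C6 once more, between C5 and C8: at 76% of the stretch of the path in which the bonds change the electronic energy at B3LYP-D3(BJ)/def2-SVP in the gas phase is 69.6 kcal/mol above the minimum at the reactant end of the path, with C6-C8 at 2.11 Å (bond order 0.63), C6-C5 at 2.77 Å (0.07). The point at 76% of that stretch is not the path's end: its energy stands 37.2 kcal/mol above the minimum at the product end of the path. The step carries a reaction energy of 32.4 kcal/mol in electronic energy between the minima at the two ends of the path at B3LYP-D3(BJ)/def2-SVP in the gas phase.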